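`C[c:6]1[c:3](N)[c:9](O)[nH][cH:7]1`

The bonds to be made and broken lie among C9, C7, C3 and C6 in the reaction `C[c:6]1[c:3](N)[c:9](O)[nH][cH:7]1>>C[C:6]1=[C:3](N)[C:9]2(O)N[CH:7]12`. A class here gathers steps in which the same bonds change; in this step a carbon-carbon bond forms, an aromatic carbon-carbon bond becomes a double bond, two aromatic carbon-carbon bonds become single bonds and two aromatic carbon-nitrogen bonds become single bonds; its fellow members are steps that start from one molecule, from two public data sets, recomputed here. Membership goes by the changing bonds and by which of them share an atom, not by what else the molecule bears; the largest member has 9 non-hydrogen atoms. The reactant is a pyrrole, a five-membered aromatic ring of four carbons and one nitrogen. The ring nitrogen bears a hydrogen and is bonded to C9 and C7. C9 carries a hydroxyl group, and its other ring neighbour is C3, which carries an amino group. C3 is bonded to C6, which carries a methyl group, and C6 is bonded to C7, which carries a hydrogen. C9 and C7 are both bonded to the nitrogen, and in the reactant they are not bonded to each other. In the step, the new bond C9-C7 forms, and no bond is lost outright. C9-C3 drops to a single bond, C3-C6 rises to a double bond and C6-C7 drops to a single bond. The product is an isomer of the reactant and is bicyclic: a four-membered carbon ring and a three-membered ring containing the nitrogen share C9-C7. C9 now bears the hydroxyl group, the nitrogen, C3 and C7, while C7 bears its hydrogen, the nitrogen, C6 and C9. The new double bond has the amino group at C3 and the methyl group at C6. Measured from the minimum at the reactant end of the path, the two barriers share one level, B3LYP-D3(BJ)/def2-SVP, which also gave geometries and harmonic frequencies; the gas counts as ideal, 1 atm, 298.15 K; in this class one molecule passes through the saddle point. To reach a free energy of activation the electronic barrier is corrected for zero-point energy, for thermal enthalpy and, through minus the temperature times its change, for entropy. This step's barrier: 96.0 kcal/mol in electronic energy, 93.6 kcal/mol in free energy; the correction is -2.4 kcal/mol. In the 58 steps counted for this class the median correction is -1.8 kcal/mol, four in five from -2.8 kcal/mol to -0.9 kcal/mol; this step's correction lies inside that range. Taking 1.8 kcal/mol off the electronic barrier of each of these steps gave the one in free energy to within 1.0 kcal/mol in at least four cases in five: the margin to keep. Applied here the rule yields 94.2 kcal/mol, the calculation 93.6 kcal/mol; that leaves 0.6 kcal/mol, which is inside the margin.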